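The 4-chlorophenyl member: `O=[C:7]([N:3]=[N+:8]=[N-:2])[c:5]1ccc(Cl)cc1>>[N:2]#[N:8].O=[C:7]=[N:3][c:5]1ccc(Cl)cc1`

The 4-cyanophenyl member: `N#Cc1cc[c:5]([C:7](=O)[N:3]=[N+:8]=[N-:2])cc1>>N#Cc1cc[c:5]([N:3]=[C:7]=O)cc1.[N:8]#[N:2]`

Taken from left to right as drawn, the one reaction is a Curtius rearrangement and so is the other.

Same in both: the left-hand side is one molecule, an acyl azide, and the right-hand side is two, an aryl isocyanate and molecular nitrogen. The atom labels carry over from one member to the other, which saves me writing this out twice. On the left, ring carbon C5 carries the carbonyl carbon C7, C7 carries N3, and N3 continues into the azide chain through N8 to N2. On the right, N3 sits on the ring at C5 and is doubly bonded to C7, the central carbon of the isocyanate. N8 and N2 are now a separate molecule.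

Bond changes, for both members at once: C5-N3 forms. C5-C7 and N3-N8 break. C7-N3 rises to a double bond, and N8-N2 rises to a triple bond.

The one changed group is the ring substituent: a chlorine atom in the 4-chlorophenyl member, a cyano group in the 4-cyanophenyl member. On both sides of both reactions it stands on the ring carbon para to C5, three ring bonds from that atom. That places it further off, neither on an atom whose bonds change nor next to one.

One definition serves both members: right-hand side less left-hand side, taken between the separate, relaxed molecules of the two sides; at neither level is a structure relaxed again: reactants and products stand as optimised at B3LYP-D3(BJ)/def2-SVP; what is compared throughout is the electronic reaction energy in the gas phase; reaction energies are ranked with their signs, the more negative being the lower, and not ranked at 1.0 kcal/mol or less apart.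

Taken at B3LYP-D3(BJ)/def2-SVP, the reaction energy is -43.5 kcal/mol in the 4-chlorophenyl member's case and -45.1 kcal/mol in the 4-cyanophenyl member's; the 4-cyanophenyl member's reaction energy is the lower of the two, by 1.6 kcal/mol.

The 4-chlorophenyl member's reaction energy at ωB97M-V/def2-TZVP amounts to -52.5 kcal/mol, the 4-cyanophenyl member's to -54.0 kcal/mol; the difference comes to 1.5 kcal/mol, and the lower value belongs to the 4-cyanophenyl member.

Run the 4-cyanophenyl member's reaction forwards and the 4-chlorophenyl member's backwards, on paper: the energy of that exchange is the 4-cyanophenyl member's reaction energy less the 4-chlorophenyl member's.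

The step from B3LYP-D3(BJ)/def2-SVP to ωB97M-V/def2-TZVP changes the reaction energy of the 4-chlorophenyl member by -9.0 kcal/mol and that of the 4-cyanophenyl member by -8.9 kcal/mol; that takes the difference from -1.6 kcal/mol to -1.5 kcal/mol: a change of 0.1 kcal/mol.

For 297 pairs from 203 reactions of the class, the median sizes are 9.1 kcal/mol for the shift of a reaction energy and 0.2 kcal/mol for the change of a difference; in eight pairs out of ten the change stays at 0.5 kcal/mol or less; a lower member is named at B3LYP-D3(BJ)/def2-SVP in 148 pairs; at ωB97M-V/def2-TZVP that member stays lower in 135, gives way in none, and the call is too close in 13; this pair is part of that count.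

If a further pair from the class is to be judged, the difference at B3LYP-D3(BJ)/def2-SVP serves as the estimate at ωB97M-V/def2-TZVP, to within 0.5 kcal/mol eight times out of ten; the ranking is kept in 135 of 148 ranked pairs; for a single reaction energy the median shift is 9.1 kcal/mol, two times the difference's 0.2 kcal/mol or more; agreement between the two settings is counted; the accuracy of either level is a separate matter.

This pair's own difference changes by 0.1 kcal/mol between the two settings, within the rule's 0.5 kcal/mol; and the 4-cyanophenyl member keeps the lower reaction energy from B3LYP-D3(BJ)/def2-SVP to ωB97M-V/def2-TZVP.

How often such an estimate holds was counted on some computed cases of the class; for further cases it may hold less often.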